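The reactant `COC(=O)C[C:8]([CH2:5][O:4][CH:9]=[CH2:7])=[CH2:6]` holds an oxygen, O4, between two carbon fragments. On one side O4 is bonded to C9, which is doubly bonded to the terminal methylene C7. On the other side O4 is bonded to the methylene C5, which sits on C8. C8 in turn carries a double bond to the terminal methylene C6 and a methylene group that leads to a methyl ester. The ester thus stands one carbon away from the reacting chain, on the allyl fragment's central atom C8.

Which bonds must change to reach `COC(=O)C[C:8](=[CH2:5])[CH2:6][CH2:7][CH:9]=[O:4]`? C7-C6 forms and O4-C5 breaks. C9-O4 rises to a double bond, giving an aldehyde, and C5-C8 rises to a double bond. C7-C9 drops to a single bond, and C8-C6 drops to a single bond. The ester arm remains on C8 throughout.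

What shape does the saddle point take? In the optimised structure the reacting atoms form a ring of six atoms, in a boat shape. This geometry, and the minima on both sides, were found at B3LYP-D3(BJ)/def2-SVP in the gas phase; every other level is a single point on those geometries.

How high is the climb at the geometry's own level? For what comes next, energies are given in electronic energy at B3LYP-D3(BJ)/def2-SVP in the gas phase, unless something else is named, and a barrier is counted from the reactant at its lowest located minimum. The calculation finds a barrier of 30.4 kcal/mol in electronic energy above the reactant at its lowest located minimum at B3LYP-D3(BJ)/def2-SVP in the gas phase. Across the step it has a reaction energy in electronic energy between the separate, relaxed molecules of the two sides at B3LYP-D3(BJ)/def2-SVP in the gas phase that comes to -16.7 kcal/mol.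

What does the other basis set with the same functional name give? The single points yield a barrier of 29.0 kcal/mol in electronic energy above the reactant at its lowest located minimum at B3LYP-D3(BJ)/6-31G(d)//B3LYP-D3(BJ)/def2-SVP in the gas phase, and going from B3LYP-D3(BJ)/def2-SVP to B3LYP-D3(BJ)/6-31G(d)//B3LYP-D3(BJ)/def2-SVP, in electronic energy in the gas phase, lowers the barrier, counted from the reactant at its lowest located minimum, by 1.5 kcal/mol.

What comes out when the functional name changes and the basis set stays? Here the computed value is a barrier of 38.3 kcal/mol in electronic energy above the reactant at its lowest located minimum at ωB97X-D/def2-SVP//B3LYP-D3(BJ)/def2-SVP in the gas phase; going from B3LYP-D3(BJ)/def2-SVP to ωB97X-D/def2-SVP//B3LYP-D3(BJ)/def2-SVP, in electronic energy in the gas phase, raises the barrier, counted from the reactant at its lowest located minimum, by 7.9 kcal/mol.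

And with the next basis set under that name? The same structures carry a barrier of 37.1 kcal/mol in electronic energy above the reactant at its lowest located minimum at ωB97X-D/6-311+G(d,p)//B3LYP-D3(BJ)/def2-SVP in the gas phase, and going from B3LYP-D3(BJ)/def2-SVP to ωB97X-D/6-311+G(d,p)//B3LYP-D3(BJ)/def2-SVP, in electronic energy in the gas phase, raises the barrier, counted from the reactant at its lowest located minimum, by 6.7 kcal/mol. The two sides are then separated by a reaction energy in electronic energy between the separate, relaxed molecules of the two sides at ωB97X-D/6-311+G(d,p)//B3LYP-D3(BJ)/def2-SVP in the gas phase that comes to -18.4 kcal/mol.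

What does the remaining level say of this saddle point? It assigns a barrier of 38.0 kcal/mol in electronic energy above the reactant at its lowest located minimum at ωB97M-V/def2-TZVP//B3LYP-D3(BJ)/def2-SVP in the gas phase, with a reaction energy in electronic energy between the separate, relaxed molecules of the two sides at ωB97M-V/def2-TZVP//B3LYP-D3(BJ)/def2-SVP in the gas phase that comes to -16.5 kcal/mol. Against the geometry's own level, going from B3LYP-D3(BJ)/def2-SVP to ωB97M-V/def2-TZVP//B3LYP-D3(BJ)/def2-SVP, in electronic energy in the gas phase, raises the barrier, counted from the reactant at its lowest located minimum, by 7.6 kcal/mol.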